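Question: which bonds have to be made and broken between the labelled atoms in `CO[C@@H:5]1[CH:2]=[CH:1][S:3]1>>CO/[CH:5]=[CH:2]/[CH:1]=[S:3]`, and what are the two molecules as drawn?

As drawn, from left to right, this step is a four-electron ring opening of a 2H-thiete.

S3-C5 breaks, and that is the one connection between two atoms that is lost. C2-C5 rises to a double bond, S3-C1 rises to a double bond, and C1-C2 drops to a single bond. No new connection between two atoms appears on the product side. The molecule on the left is a four-membered ring of one sulfur atom and three carbon atoms. The methoxy group sits on C5, a stereocentre drawn with a defined configuration. The molecule on the right is an open chain, a thioaldehyde with S3 as its terminal atom on C1, and with the methoxy group on C5 at the far end of the chain. The stereocentre is gone on the right, where C5 belongs to a double bond drawn trans, the methoxy group and C1 lying on opposite sides of C2-C5.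

Both reaction energies are taken between the reactant and the product, each at its lowest located minimum, the reactant side's energy being taken off the product side's; throughout this class one molecule becomes another; everything here is at B3LYP-D3(BJ)/def2-SVP in the gas phase, the geometries and harmonic frequencies too; free energies are for ideal gases at 298.15 K, each species at 1 atm.

For this step the calculation gives a reaction energy of -16.3 kcal/mol in electronic energy and of -16.5 kcal/mol in free energy: its correction is -0.2 kcal/mol.

The number of molecules stays the same, so translation and nearly all rotation carry over: the entropy term alone comes to -0.8 kcal/mol; beside the entropy term stands +0.6 kcal/mol of zero-point energy and thermal enthalpy.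

Over all 14,077 computed steps in which one molecule becomes another, whatever their class, none larger than 26 non-hydrogen atoms, the median correction is 0.0 kcal/mol, four in five from -1.7 kcal/mol to +2.8 kcal/mol; without a class to go by, the estimate is the electronic reaction energy itself, give or take 2.8 kcal/mol.

Among 52 counted steps of this class the median correction is -0.9 kcal/mol; -1.5 kcal/mol to -0.2 kcal/mol holds four in five; the step told here stands at the upper end of that range.

For a further step of the class: take 0.9 kcal/mol off its electronic reaction energy to obtain the one in free energy; margin 0.7 kcal/mol, that range's farthest reach from its median; it is the correction's spread that the margin measures: how accurate the reaction energy is at this level is another matter.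

On this step the coarser rule adds nothing: -16.3 kcal/mol against -16.5 kcal/mol computed, 0.2 kcal/mol apart, inside the coarser rule's margin of 2.8 kcal/mol.

The class's rule, worked likewise: -16.3 kcal/mol less 0.9 kcal/mol gives -17.2 kcal/mol, 0.7 kcal/mol from the computed -16.5 kcal/mol, inside the class's margin of 0.7 kcal/mol; the nearer estimate is the coarser one.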